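`C/[N:3]=[C:2](\C(F)(F)F)[O:6][c:4]1ccc([N+](=O)[O-])cc1>>C[N:3]([C:2](C(F)(F)F)=[O:6])[c:4]1ccc([N+](=O)[O-])cc1`

`CCOc1cc[c:4]([O:6]/[C:2](C(F)(F)F)=[N:3]/C)cc1>>CCOc1cc[c:4]([N:3](C)[C:2](C(F)(F)F)=[O:6])cc1`

Read from left to right, both reactions drawn here are of one class: each is a Chapman rearrangement.

The single change between the two structures is one group on the benzene ring: the nitro member carries a nitro group at the ring position where the ethoxy member carries an ethoxy group. The nitro group joins the ring through its nitrogen, the ethoxy group through its oxygen. That ring position lies para to C4, the ring carbon that bears O6 in each reactant. The changed group stands on no atom that gains or loses a bond and on no atom next to one; ring carbons lie between it and C4. Each reactant is an aryl imidate: O6 links C4 to C2, C2 bears a trifluoromethyl group and is double-bonded to N3, and N3 carries a methyl group. In both reactions, the C4-N3 bond forms and the C4-O6 bond breaks in the same step. The C2-N3 bond drops to a single bond, and the O6-C2 bond rises to a double bond. Each product is an amide and an isomer of its reactant: N3 bears the methyl group, the aryl ring and C2, while O6 is the carbonyl oxygen on C2. The trifluoromethyl group stays on C2, and the nitro or ethoxy group stays on its ring carbon.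

Which barrier is the lower is said only for gaps over 1.0 kcal/mol; either member's barrier starts from the reactant at its lowest located minimum; the geometries come from B3LYP-D3(BJ)/def2-SVP for both kinds of energy, the harmonic frequencies from the same level; the barriers are told at B3LYP-D3(BJ)/def2-SVP, in the gas phase, all of them; 298.15 K and 1 atm, ideal gas, are the conditions of the free energies.

The barriers in electronic energy are 40.5 kcal/mol for the nitro member and 45.8 kcal/mol for the ethoxy member; the nitro member's is the lower by 5.3 kcal/mol.

In free energy the calculation gives 39.0 kcal/mol for the nitro member and 44.4 kcal/mol for the ethoxy member: the two lie 5.4 kcal/mol apart, and the nitro member has the lower barrier.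

The change from electronic energy to free energy moves the nitro member's barrier by -1.5 kcal/mol and the ethoxy member's by -1.4 kcal/mol; the ethoxy member's barrier less the nitro member's makes a gap of +5.3 kcal/mol before the change and of +5.4 kcal/mol after, a move of 0.1 kcal/mol.

Over 178 counted pairs, made of 132 reactions of this class, by size, the median move is 1.0 kcal/mol for a barrier and 0.5 kcal/mol for a gap, and eight gaps of ten move by 0.9 kcal/mol or less; of the 99 pairs whose gap is called in electronic energy, the order is kept in free energy by 79, turned round by none and too close to call for 20; the count holds this pair too.

As for a further pair of this class, what the gap is in electronic energy serves as the estimate in free energy, and 0.9 kcal/mol is what eight of ten keep within; a barrier by itself moves by 1.0 kcal/mol in the median, at least twice as far as a gap (0.5 kcal/mol); none of these numbers says how accurate the harmonic treatment is.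

For this pair the gap's move is 0.1 kcal/mol: within the 0.9 kcal/mol of eight in ten; the order of the two holds, with the nitro member the lower in electronic energy as in free energy.

How often such an estimate holds was counted on some computed cases of the class; for further cases it may hold less often.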